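Start with the groups in `C/[N+:9]([O-:4])=[CH:6]/c1ccccc1Cl.FC[C:8]#[CH:1]>>C[N:9]1[O:4][CH:1]=[C:8](CF)[C@@H:6]1c1ccccc1Cl`: a methyl group sits on N9, an ortho-chlorophenyl ring sits on C6, and O4 carries the negative charge. On the other partner, the fluoromethyl group sits on C8 and C1 carries a hydrogen. As drawn, from left to right, this step is a 1,3-dipolar cycloaddition of a nitrone to an alkyne. Two bonds form, C6-C8 and O4-C1, while C6-N9 drops to a single bond and C1-C8 drops from a triple to a double bond. The product has a five-membered ring.

The forecaster reasoned that the ortho-chlorophenyl ring should conjugate with the dipole and slightly lower its reactivity. It reasoned that the fluoromethyl group should make the alkyne a somewhat better partner for the oxygen end. The forecaster judged the alkyne otherwise unactivated. Bending the linear alkyne into the ring would cost some distortion energy, the forecaster thought. The forecaster concluded that the substituents should shape the barrier mildly. It reasoned that trading pi bonds for two new sigma bonds should release energy. It expected the loss of the nitrone's charge separation to add to that.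

To put numbers on the step, the level is ωB97M-V/def2-TZVP//B3LYP-D3(BJ)/def2-SVP in the gas phase, the energies are given in electronic energy and a barrier is counted from the separated molecules, unless something else is named. The calculation finds a barrier of 12.7 kcal/mol at ωB97M-V/def2-TZVP//B3LYP-D3(BJ)/def2-SVP in the gas phase, in electronic energy, above the separated molecules. The blind forecast of 15.0 kcal/mol for the barrier in electronic energy above the separated molecules at ωB97M-V/def2-TZVP//B3LYP-D3(BJ)/def2-SVP in the gas phase was 2.3 kcal/mol too high.

The first correction gives a barrier of 13.7 kcal/mol at ωB97M-V/def2-TZVP//B3LYP-D3(BJ)/def2-SVP in the gas phase, in electronic energy with zero-point energy, above the separated molecules. The same saddle point then has a barrier of 13.2 kcal/mol at ωB97M-V/def2-TZVP//B3LYP-D3(BJ)/def2-SVP in the gas phase, in enthalpy, above the separated molecules. The free energy of activation is the free-energy difference between the transition state and the separated starting molecules, the quantity that governs the rate of the step. On that footing the step has a barrier of 26.6 kcal/mol at ωB97M-V/def2-TZVP//B3LYP-D3(BJ)/def2-SVP in the gas phase, in free energy (harmonic, 1 atm), above the separated molecules. Treating the low modes differently gives a barrier of 27.2 kcal/mol at ωB97M-V/def2-TZVP//B3LYP-D3(BJ)/def2-SVP in the gas phase, in free energy (low modes after Grimme, 1 atm), above the separated molecules. Changing the standard state leads to a barrier of 24.7 kcal/mol at ωB97M-V/def2-TZVP//B3LYP-D3(BJ)/def2-SVP in the gas phase, in free energy (harmonic, 1 M), above the separated molecules and to a barrier of 25.3 kcal/mol at ωB97M-V/def2-TZVP//B3LYP-D3(BJ)/def2-SVP in the gas phase, in free energy (low modes after Grimme, 1 M), above the separated molecules.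

The method can change while the structures stay: keeping the structures of the saddle point and of the minima on both sides as B3LYP-D3(BJ)/def2-SVP gave them, the barrier in electronic energy above the separated molecules in the gas phase is 8.2 kcal/mol at B3LYP-D3(BJ)/def2-SVP, 13.4 kcal/mol at B3LYP-D3(BJ)/def2-TZVP, 12.3 kcal/mol at M06-2X/6-311+G(d,p), 11.5 kcal/mol at PBE0-D3(BJ)/def2-TZVP and 12.7 kcal/mol at ωB97M-V/def2-TZVP. Taking each against the level that made the geometries, from B3LYP-D3(BJ)/def2-SVP to B3LYP-D3(BJ)/def2-TZVP//B3LYP-D3(BJ)/def2-SVP the barrier, counted from the separated molecules, rises by 5.2 kcal/mol; both barriers are in electronic energy in the gas phase. Next, from B3LYP-D3(BJ)/def2-SVP to M06-2X/6-311+G(d,p)//B3LYP-D3(BJ)/def2-SVP the barrier, counted from the separated molecules, rises by 4.1 kcal/mol; both barriers are in electronic energy in the gas phase. Finally, from B3LYP-D3(BJ)/def2-SVP to PBE0-D3(BJ)/def2-TZVP//B3LYP-D3(BJ)/def2-SVP the barrier, counted from the separated molecules, rises by 3.3 kcal/mol; both barriers are in electronic energy in the gas phase.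

Now for where the step leads. The path shows a -39.0 kcal/mol reaction energy at B3LYP-D3(BJ)/def2-SVP in the gas phase, in electronic energy, between the minima at the two ends of the path. The step has a -43.4 kcal/mol reaction energy at ωB97M-V/def2-TZVP//B3LYP-D3(BJ)/def2-SVP in the gas phase, in electronic energy, between the minima at the two ends of the path. The calculation also has a -49.2 kcal/mol reaction energy at ωB97M-V/def2-TZVP//B3LYP-D3(BJ)/def2-SVP in the gas phase, in electronic energy, between the separate, relaxed molecules of the two sides. The blind forecast of -41.0 kcal/mol for the reaction energy in electronic energy between the separate, relaxed molecules of the two sides at ωB97M-V/def2-TZVP//B3LYP-D3(BJ)/def2-SVP in the gas phase was 8.2 kcal/mol too high.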